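Reading the structures: a formyl group and a phenyl group sit on two neighbouring ring carbons, each of those carbons one bond away from a reacting bridgehead, and the step as drawn is `O=C[C@H]1[C@H](c2ccccc2)[C@@H:1]2[CH:4]=[CH:3][C@H:6]1[C:5](=O)[O:9]2>>O=[C:5]=[O:9].O=C[C@H]1[C@H](c2ccccc2)[CH:1]=[CH:4][CH:3]=[CH:6]1`.

The step drawn here, read from left to right, is a retro-Diels-Alder loss of carbon dioxide from the bicyclic adduct of a 2-pyrone and an alkene.

The formyl-bearing carbon is bonded to C6, and the phenyl-bearing carbon is bonded to C1. Neither group stands on a labelled atom. C1 and C6 are the bridgeheads of the reactant, each with one hydrogen. Three bridges join them. One is C4 and C3, linked by a carbon-carbon double bond. One is O9 and C5, the ester link, where C5 also carries a carbonyl oxygen. The third is the pair of substituted carbons. Any two bridges and the bridgeheads close a six-membered ring, so the bicycle holds three such rings. C1 bears O9, and C6 bears C5.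

Two bonds break, C6-C5 and C1-O9, and these are the two bonds that tie the ester bridge to the bridgeheads. O9-C5 rises to a double bond, and C5 with its two oxygens leaves as carbon dioxide, `O=C=O`. In the remaining ring, C6-C3 rises to a double bond, C4-C1 rises to a double bond, and C3-C4 drops to a single bond.

What is new in the other product, `O=C[C@@H]1[CH:6]=[CH:3][CH:4]=[CH:1][C@H]1c1ccccc1`, is the diene: C1 and C6 are alkene carbons with one hydrogen each, and neither bears a bond to oxygen or to C5. The formyl-bearing and phenyl-bearing carbons are stereocentres in the reactant and in this product, whereas C1 and C6 are stereocentres in the reactant alone. The bonds to the formyl and phenyl groups stay as drawn.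

Counted from the reactant at its lowest located minimum; in this class one molecule passes through the saddle point; all at B3LYP-D3(BJ)/def2-SVP in the gas phase, the geometries and harmonic frequencies too. Vibrations keep half a quantum each even at absolute zero: the zero-point energy; its change on the way to the saddle point goes into the barrier. This reaction's barrier: 30.5 kcal/mol in electronic energy, 27.9 kcal/mol with zero-point energy; the correction is -2.6 kcal/mol. 59 reactions counted for the class: a median correction of -2.7 kcal/mol, four in five between -2.8 kcal/mol and -2.5 kcal/mol. Taking 2.7 kcal/mol off the electronic barrier of each of these reactions gave the one with zero-point energy to within 0.2 kcal/mol in at least four cases in five: the margin to keep. For this reaction the median correction gives 27.8 kcal/mol, the computed barrier 27.9 kcal/mol: a gap of 0.1 kcal/mol, inside the margin. B3LYP-D3(BJ)/def2-SVP puts this step's electronic barrier too low: on the same geometries ωB97M-V/def2-TZVP gives 37.6 kcal/mol.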